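At the reactant end of the path stand two partners: methanol, `O[CH3:2]`, and the nitrogen compound `C[C:4]([N:8]=[C:1]=N)=[CH2:3]`. The reaction as drawn is `O[CH3:2].C[C:4]([N:8]=[C:1]=N)=[CH2:3]>>[H]/N=[C:1](\[N:8]=[C:4](C)[CH3:3])[CH2:2]O`. Read it the way you read any scheme on a whiteboard, atom by atom.

In methanol, C2 is the only carbon. It carries the oxygen and three hydrogens, and H2 is the one that moves. In the other partner, C4 carries a methyl group, N8, and the methylene end C3 through a double bond. N8 is double-bonded to C1, and C1 is double-bonded in turn to a second nitrogen that carries one hydrogen.

Now the product side. The former H2 sits on C3, so C3 has become a methyl group and C4 carries two of them. C2 sits on C1, so the oxygen-bearing carbon is now a side chain on C1, with its oxygen untouched. The outer nitrogen stays double-bonded to C1.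

That makes two bonds that form, C3-H2 and C2-C1, and one that breaks, C2-H2. C1-N8 drops to a single bond, C4-N8 rises to a double bond, and C3-C4 drops to a single bond. At the transition state the reacting atoms form a ring of six atoms: H2, C2, C1, N8, C4 and C3.

Three questions are open for anyone planning around this step. How high is the pass? Where along the path does the transition state lie? And do the bonds change together or one after the other?

For the energies, barriers are counted from the complex of the two partners; unless something else is named they are given in electronic energy, in the gas phase, at B3LYP-D3(BJ)/def2-SVP. For the bonds, bond orders are Wiberg bond orders in the IAO basis.

The place to look is H2, between C2 and C3, and the gap from C2 over to C1. In the calculation, at 4% of the stretch of the path in which the bonds change the electronic energy at B3LYP-D3(BJ)/def2-SVP in the gas phase is 26.9 kcal/mol above the complex of the two partners, with C3-H2 at 1.90 Å (bond order 0.06), C2-C1 at 2.52 Å (0.04), C2-H2 at 1.11 Å (0.87).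

Next, the top of the climb: where is it, and how high? The transition state lies at 34% of the stretch of the path in which the bonds change. Judged by how far the bond changes have come, the transition state is central. This transition state stands at a barrier of 54.3 kcal/mol in electronic energy above the complex of the two partners at B3LYP-D3(BJ)/def2-SVP in the gas phase. A second method, applied to the same structure, gives a barrier of 58.7 kcal/mol in electronic energy above the complex of the two partners at ωB97M-V/def2-TZVP//B3LYP-D3(BJ)/def2-SVP in the gas phase.

Now the three bonds that form or break. For the moving hydrogen, at the transition state, C2-H2 and C3-H2 are about equally far along. For the new carbon-carbon bond, at the transition state, C3-H2 is further along than C2-C1, and at the transition state, C2-C1 is less advanced than C2-H2. Bond by bond, C2-H2 is half changed at 31% of the stretch of the path in which the bonds change, C3-H2 is half changed at 32% of that stretch, and C2-C1 is half changed at 50% of that stretch. Seen as a whole, the path has a single stage.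

Now look at the other side of the pass, at H2 between its two carbons and at the gap from C2 to C1. In the computed path, at 97% of the stretch of the path in which the bonds change the electronic energy at B3LYP-D3(BJ)/def2-SVP in the gas phase is 10.9 kcal/mol above the complex of the two partners, with C3-H2 at 1.09 Å (bond order 0.92), C2-C1 at 1.84 Å (0.82), C2-H2 at 2.12 Å (0.01). The point at 97% of that stretch is not the path's end: its energy stands 29.0 kcal/mol above the minimum at the product end of the path. The step has a reaction energy in electronic energy between the minima at the two ends of the path at B3LYP-D3(BJ)/def2-SVP in the gas phase that comes to -18.1 kcal/mol.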